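The question is how high the barrier of this step stands, how long the two forming bonds are at the transition state, and where on the path that transition state lies. The forecaster could see the structures, the bonds that change, the level and the medium; it could see no number of the calculation.

The step as drawn is `COC(=O)[c:5]1c(=O)o[cH:7][cH:9][cH:1]1.C/[CH:8]=[CH:3]/[N+](=O)[O-]>>COC(=O)[C@@:5]12C(=O)O[C@@H:7]([CH:9]=[CH:1]1)[C@H:8](C)[C@H:3]2[N+](=O)[O-]`. As drawn, from left to right, this step is a Diels-Alder reaction of a 2-pyrone with an alkene. Partner A is `COC(=O)[c:5]1[cH:1][cH:9][cH:7]oc1=O`, which bears C1, C5, C7 and C9, and partner B is `C/[CH:8]=[CH:3]/[N+](=O)[O-]`, which bears C3 and C8. C5 bears the ester group and is joined to the lactone carbonyl carbon, C7 bears the ring oxygen, C3 bears the nitro group and C8 bears the methyl group. Two bonds form, C5-C3 and C7-C8. C1-C9 rises to a double bond, while C5-C1, C9-C7 and C3-C8 each drop to a single bond. The lactone stays in the product as a bridge.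

From the structures one would expect both partners to be poor in electrons, with the ester group and lactone carbonyl on one side and the nitro group on the other. The forecaster reasoned that two such partners would match poorly in their frontier orbitals and that this mismatch would push the barrier up. The forecaster argued, mistakenly, that the ring oxygen would push electron density onto C7; that oxygen in fact donates to C9 and C5, and C7 is the electrophilic end of the diene. It pictured C8 as the electrophilic end of the alkene, so on its reasoning C7 and C8 should stand close at the transition state. The forecaster judged, probably wrongly, that the ester group would leave C5 electron-poor; that group draws π density mainly from C1 and C7. It thought that C3 would be the less electrophilic alkene carbon. On the forecaster's view, C5-C3 should therefore keep a long separation at the transition state. With one bond short and the other long, the transition state should lie in the middle of the path overall.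

The optimised saddle point has a single imaginary frequency of 527i cm-1, and the path has a single stage. Its geometry places C7-C8 at 2.04 Å at the transition state. The forecast of 2.08 Å for C7-C8 was 0.04 Å too long, which counts as a hit. The second forming bond appears with C5-C3 at 2.32 Å. The forecast of 2.52 Å for C5-C3 was 0.20 Å too long. The product has C5-C3 at 1.55 Å at the product end of the path and C7-C8 at 1.55 Å.

Next comes the bonding at the saddle point. By bond order is meant the Wiberg bond order in the IAO basis, by charge the IAO charge, at B3LYP-D3(BJ)/def2-SVP. The forming bonds appear as C5-C3 with a bond order of 0.31 at the transition state and C7-C8 with a bond order of 0.47. Around the pyrone ring the same structure has C1-C9 with a bond order of 1.50, C5-C1 with a bond order of 1.33 and C9-C7 with a bond order of 1.29. The alkene bond of partner B stands as C3-C8 with a bond order of 1.36. C5-C3 stands at 32% of its change in bond order, and C7-C8 stands at 49% of its change in bond order. The two forming bonds have made 41% of their change in bond order on average. The blind forecast that the transition state would be central holds: the transition state is central.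

Now the energy. What follows is electronic energy with zero-point energy at ωB97M-V/def2-TZVP on geometries from B3LYP-D3(BJ)/def2-SVP in the gas phase wherever nothing else is named, with each barrier counted from the complex of the two partners. For the separate partners, the gap from the HOMO of partner B to the LUMO of partner A at B3LYP-D3(BJ)/def2-SVP, 5.5 eV, is larger than the gap from the HOMO of partner A to the LUMO of partner B at B3LYP-D3(BJ)/def2-SVP, 4.5 eV. Reaching the saddle point takes 24.6 kcal/mol of electronic energy to distort partner A into its transition-state shape at B3LYP-D3(BJ)/def2-SVP in the gas phase. Partner B needs 15.4 kcal/mol of electronic energy to distort partner B into its transition-state shape at B3LYP-D3(BJ)/def2-SVP in the gas phase. The two then meet with an electronic interaction energy of -27.7 kcal/mol between the two distorted partners at the transition state at B3LYP-D3(BJ)/def2-SVP in the gas phase. The step as a whole comes with a reaction energy of -19.1 kcal/mol in electronic energy with zero-point energy between the minima at the two ends of the path at ωB97M-V/def2-TZVP//B3LYP-D3(BJ)/def2-SVP in the gas phase. A first figure for the climb is a barrier of 12.2 kcal/mol in electronic energy above the separated molecules at B3LYP-D3(BJ)/def2-SVP in the gas phase. For the question posed, the calculation arrives at a barrier of 27.3 kcal/mol in electronic energy with zero-point energy above the complex of the two partners at ωB97M-V/def2-TZVP//B3LYP-D3(BJ)/def2-SVP in the gas phase. The blind forecast of 23.0 kcal/mol for the barrier in electronic energy with zero-point energy above the complex of the two partners at ωB97M-V/def2-TZVP//B3LYP-D3(BJ)/def2-SVP in the gas phase was 4.3 kcal/mol too low.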